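Two molecules stand at the start. In the sulfine `C/[C:4](c1cccc([N+](=O)[O-])c1)=[S+:8]\[O-:9]`, carbon C4 carries a methyl group and a phenyl ring with a nitro group in the meta position, and it is double-bonded to S8, which bears O9. Formal charges are drawn on S8, plus, and on O9, minus. In the alkyne `FC(F)(F)[C:1]#[CH:7]`, C1 bears the trifluoromethyl group and C7 bears a hydrogen, and the two carbons are joined by a triple bond.

Which atoms can take up the alkyne? The ends of the sulfine are C4 and O9, with S8 between them. Each alkyne carbon must go to one of these ends, and that leaves two ways to close a ring of five atoms: C4, S8, O9 and the two alkyne carbons. On the substituted carbon at carbon path, C4-C1 forms and O9-C7 forms, giving `C[C@:4]1(c2cccc([N+](=O)[O-])c2)[S:8][O:9][CH:7]=[C:1]1C(F)(F)F`. On the substituted carbon at oxygen path, C4-C7 forms and O9-C1 forms, giving `C[C@@:4]1(c2cccc([N+](=O)[O-])c2)[CH:7]=[C:1](C(F)(F)F)[O:9][S:8]1`. In both, C4-S8 drops to a single bond and C1-C7 drops from a triple to a double bond. The trifluoromethyl group stands on the ring carbon beside C4 in one product and on the ring carbon beside O9 in the other.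

What would the structures alone lead one to expect? The forecaster reasoned, probably mistakenly, that C4 would be the nucleophilic end of the dipole and O9 the electron-poor end; in a sulfine the oxygen is normally the electron-rich end. It reasoned that the trifluoromethyl group would draw density away from C1 and leave C7 with the largest empty-orbital coefficient. The forecaster argued that the main orbital interaction should therefore pair C4 with C7 and send O9 to C1. The forecaster thought that C4, with its methyl and aryl groups, would sit badly beside the trifluoromethyl-bearing C1. The forecaster expected that the substituted carbon at oxygen path would have the lower barrier, and it guessed a figure for the gap between the two.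

The level is ωB97M-V/def2-TZVP//B3LYP-D3(BJ)/def2-SVP in the gas phase and the energies are given in electronic energy, unless something else is named; a barrier is counted from the separated molecules. The blind forecast that the substituted carbon at oxygen path would have the lower barrier does not hold: the barrier in electronic energy above the separated molecules at ωB97M-V/def2-TZVP//B3LYP-D3(BJ)/def2-SVP in the gas phase on the substituted carbon at oxygen path, 19.6 kcal/mol, is higher than that on the substituted carbon at carbon path, 17.3 kcal/mol. On the size of the gap, the blind forecast of 3.5 kcal/mol for the gap by which the substituted carbon at oxygen path would lie below the other, both barriers taken in electronic energy above the separated molecules at ωB97M-V/def2-TZVP//B3LYP-D3(BJ)/def2-SVP in the gas phase, came out 5.8 kcal/mol too large.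

How far have the new bonds come at each saddle point? For the transition states, bond orders are Wiberg bond orders in the IAO basis and charges are IAO charges, at B3LYP-D3(BJ)/def2-SVP. At each of them the reacting atoms form a ring of five atoms, and the transition state is early in both paths. One pair of new bonds joins C4 to C1 and O9 to C7. C4-C1 has covered 26% of the way to its product bond order at the transition state of the substituted carbon at carbon path, and O9-C7 has covered 31% of the way to its product bond order. The rival pair joins C4 to C7 and O9 to C1. C4-C7 has covered 31% of the way to its product bond order at the transition state of the substituted carbon at oxygen path, and O9-C1 has covered 28% of the way to its product bond order.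

Which path does the calculation put ahead, and by what margin? The substituted carbon at carbon path is favoured over the substituted carbon at oxygen path, of the paths computed: the barrier in electronic energy above the separated molecules at ωB97M-V/def2-TZVP//B3LYP-D3(BJ)/def2-SVP in the gas phase of the substituted carbon at oxygen path lies 2.3 kcal/mol above that of the substituted carbon at carbon path.

What differs between the two saddle points in their charges? The two paths are about the same in the charge on C4 and the charge on O9, all at the transition state. The contrast lies on the alkyne carbons. The carbon bonding to C4 carries -0.18 e on C1 at the transition state of the substituted carbon at carbon path, and the one bonding to O9 carries -0.06 e on C7. On the rival path the carbon bonding to C4 carries -0.22 e on C7 at the transition state of the substituted carbon at oxygen path, and the one bonding to O9 carries -0.02 e on C1.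

What of the two rings once they are closed? The reaction energy in electronic energy between the separate, relaxed molecules of the two sides at ωB97M-V/def2-TZVP//B3LYP-D3(BJ)/def2-SVP in the gas phase on the substituted carbon at carbon path, -55.2 kcal/mol, is lower than that on the substituted carbon at oxygen path, -52.4 kcal/mol.

One comparison remains, with the method that supplied the geometries. The barrier in electronic energy above the separated molecules at B3LYP-D3(BJ)/def2-SVP in the gas phase on the substituted carbon at carbon path, 6.7 kcal/mol, is lower than that on the substituted carbon at oxygen path, 10.8 kcal/mol.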